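`COCc1cccc([C:3]#[N+:7][S-:2])c1.Br[C:8]#[CH:5]>>COCc1cccc(-[c:3]2[n:7][s:2][c:8](Br)[cH:5]2)c1`

`CCOc1cccc([C:3]#[N+:7][S-:2])c1.Br[C:8]#[CH:5]>>CCOc1cccc(-[c:3]2[n:7][s:2][c:8](Br)[cH:5]2)c1`

As drawn, from left to right, either reaction is a 1,3-dipolar cycloaddition of a nitrile sulfide to an alkyne.

Same in the methoxymethyl member and the ethoxy member: the alkyne and the reacting part of the dipole. The alkyne is bromoethyne, with bromine on C8 and hydrogen on C5. The dipole is an aryl nitrile sulfide, the chain C3, N7, S2, with a formal positive charge on N7 and a formal negative charge on S2; C3 is bonded to a benzene ring. Two bonds form, the same two in each member: C3-C5 and S2-C8. That joins the carbon end of the dipole to the hydrogen-bearing alkyne carbon and the sulfur end to the bromine-bearing one. No bond is drawn as breaking outright. C3-N7 and C5-C8 are each drawn triple in the reactants and stand as ring bonds in the product.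

The one change is on the benzene ring. The methoxymethyl member has a methoxymethyl group, joined to the ring through its methylene carbon; the ethoxy member has an ethoxy group, joined through oxygen. Each group is meta to the ring carbon holding C3, so it sits further off: on no atom that gains a bond and on no neighbour of one. The products are isothiazoles, five-membered rings running C3, N7, S2, C8, C5, and each keeps its meta-substituted phenyl ring on C3.

Every barrier below is an electronic energy in the gas phase; at 1.0 kcal/mol or less a gap counts as too close to call; both members' barriers are counted from the separated molecules; the energies at both levels rest on the geometries optimised at B3LYP-D3(BJ)/def2-SVP.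

At B3LYP/def2-SVP the calculation gives 14.9 kcal/mol for the methoxymethyl member and 16.5 kcal/mol for the ethoxy member; the gap is 1.6 kcal/mol, and the lower barrier is the methoxymethyl member's.

For the methoxymethyl member the barrier at B3LYP-D3(BJ)/def2-SVP is 7.9 kcal/mol, for the ethoxy member it is 8.8 kcal/mol; with 0.9 kcal/mol between the two, the barriers are too close to call.

The barriers move by -7.0 kcal/mol for the methoxymethyl member and by -7.7 kcal/mol for the ethoxy member between B3LYP/def2-SVP and B3LYP-D3(BJ)/def2-SVP; the gap, the ethoxy member's barrier less the methoxymethyl member's, goes from +1.6 kcal/mol to +0.9 kcal/mol: a move of 0.7 kcal/mol.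

With 312 pairs of 247 reactions of this class counted, the sizes of the moves have these medians: 7.7 kcal/mol for a barrier, 0.3 kcal/mol for a gap; for eight of ten gaps the move is 0.8 kcal/mol or less; the order that is called at B3LYP/def2-SVP, in 111 pairs, stands at B3LYP-D3(BJ)/def2-SVP in 79, is turned round in 5 and is too close to call in 27; this pair is among those counted.

With a further pair of the class in view, the gap at B3LYP/def2-SVP carries over to B3LYP-D3(BJ)/def2-SVP as it is, within 0.8 kcal/mol in eight cases of ten; a single barrier is another matter: its median move, 7.7 kcal/mol, is at least twice the gap's, 0.3 kcal/mol; these numbers leave aside how near either level comes to the truth.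

Worked on this pair: a move of 0.7 kcal/mol, within the allowance of 0.8 kcal/mol; the pair's order, called at B3LYP/def2-SVP, comes too close to call at B3LYP-D3(BJ)/def2-SVP.

How often such an estimate holds was counted on some computed cases of the class; for further cases it may hold less often.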